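Everything that varies in this series sits on one carbon. The shared azide is `[N-:6]=[N+:3]=[N:4]c1cccc(F)c1`: N4 carries the aryl ring with its fluorine, N3 stands in the middle of the chain, and N6 is the terminal nitrogen. The formyl member is drawn as `Fc1cccc([N:4]=[N+:3]=[N-:6])c1.O=C[CH:9]=[CH2:5]>>O=C[C@H:9]1[N:6]=[N:3][N:4](c2cccc(F)c2)[CH2:5]1`. There the group on C9 is a formyl group, and C5 is a bare methylene end that carries no substituent. The partners of the other members are `[CH2:5]=[CH:9][N+](=O)[O-]`, `[CH2:5]=[CH:9]CC#N` and `[CH2:5]=[CH:9]OC`, with a nitro, a cyanomethyl and a methoxy group on C9 in the same place. In all four members N4-C5 and N6-C9 form, and C5-C9 and N3-N4 drop to single bonds. The product of the formyl member, `O=C[C@@H:9]1[CH2:5][N:4](c2cccc(F)c2)[N:3]=[N:6]1`, is drawn with a ring of five atoms: N4, N3, N6, C9 and C5.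

The atom that ties each group to C9 sorts the members as drawn. Carbon stands there in the formyl and cyanomethyl members, nitrogen in the nitro member, and oxygen in the methoxy member. The formyl and nitro groups bear their multiple bonds on the atom next to C9, while the cyanomethyl group places a saturated carbon between C9 and its cyano group.

The forecaster reasoned that a conjugating group on C9 would stabilize the negative character developing there. It reasoned that the nitro group would be the strongest acceptor of the set and should give the lowest barrier. The forecaster judged that the formyl group would be a weaker acceptor and should come next. The forecaster thought that the cyano group would withdraw only inductively across the saturated carbon. It expected that alkene to behave almost like an unactivated olefin, with a barrier distinctly above those of the two conjugated acceptors. The forecaster judged that the methoxy group would act as a donor and would make C5 the nucleophilic end. It reasoned that this mismatch would give the methoxy member the highest barrier, above even the cyanomethyl member.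

What follows is electronic energy at ωB97M-V/def2-TZVP on geometries from B3LYP-D3(BJ)/def2-SVP in the gas phase, with each barrier counted from the separated molecules, wherever nothing else is named. The blind forecast that the barriers would rise in the order the nitro member, the formyl member, the cyanomethyl member and the methoxy member holds: in rising order of the barrier in electronic energy above the separated molecules at ωB97M-V/def2-TZVP//B3LYP-D3(BJ)/def2-SVP in the gas phase: the nitro member, 15.9 kcal/mol; the formyl member, 17.0 kcal/mol; the cyanomethyl member, 18.4 kcal/mol; the methoxy member, 23.7 kcal/mol. The series spans a range of 7.8 kcal/mol between the lowest and the highest value of the barrier in electronic energy above the separated molecules at ωB97M-V/def2-TZVP//B3LYP-D3(BJ)/def2-SVP in the gas phase in the series.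

Which quantity at the transition state moves with these barriers? In rising order of the length of N4-C5 at the transition state: the formyl member, 2.04 Å, and the nitro member, 2.04 Å, about the same; the methoxy member, 2.12 Å, and the cyanomethyl member, 2.13 Å, about the same. Does the N4-C5 distance go along with the barrier?

Among the four members, in every pair that differs in both, the lower barrier in electronic energy above the separated molecules at ωB97M-V/def2-TZVP//B3LYP-D3(BJ)/def2-SVP in the gas phase goes with the shorter N4-C5 distance at the transition state; in two further pairs the barrier differs though that distance does not.

The second forming bond is N6-C9. At one saddle point the two distances can be set side by side. N6-C9 at the transition state of the formyl member, 2.26 Å, is longer than N4-C5, 2.04 Å, and N6-C9 at the transition state of the nitro member, 2.20 Å, is longer than N4-C5, 2.04 Å. The two remaining partners give another picture of the pair. N4-C5 at the transition state of the methoxy member, 2.12 Å, is shorter than N6-C9, 2.16 Å, while N4-C5 at the transition state of the cyanomethyl member, 2.13 Å, and N6-C9, 2.13 Å, are about the same. And the N6-C9 distance at the transition state?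

Among the four members, in four of the five pairs that differ in both, the lower barrier in electronic energy above the separated molecules at ωB97M-V/def2-TZVP//B3LYP-D3(BJ)/def2-SVP in the gas phase goes with the longer N6-C9 distance at the transition state, in the other one with the shorter; in one further pair the barrier differs though that distance does not.

Distances are one measure, and the change in each bond is another. Bond orders are Wiberg bond orders in the IAO basis, at B3LYP-D3(BJ)/def2-SVP. Bond by bond, N4-C5 has made 40% of its change in bond order at the transition state of the formyl member, and N6-C9 has made 31% of its change in bond order. Next, N4-C5 has made 40% of its change in bond order at the transition state of the nitro member, and N6-C9 has made 32% of its change in bond order. With the saturated carbon on C9, N4-C5 has made 35% of its change in bond order at the transition state of the cyanomethyl member, and N6-C9 has made 37% of its change in bond order. With oxygen on C9, N4-C5 has made 35% of its change in bond order at the transition state of the methoxy member, and N6-C9 has made 36% of its change in bond order. The transition state is early in all four members.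

There remain the energies of the whole reaction. The formyl alkene has a reaction energy for the formyl member of -28.2 kcal/mol in electronic energy between the separate, relaxed molecules of the two sides at ωB97M-V/def2-TZVP//B3LYP-D3(BJ)/def2-SVP in the gas phase. Its nitro counterpart comes with a reaction energy for the nitro member of -29.1 kcal/mol in electronic energy between the separate, relaxed molecules of the two sides at ωB97M-V/def2-TZVP//B3LYP-D3(BJ)/def2-SVP in the gas phase. The cyanomethyl alkene shows a reaction energy for the cyanomethyl member of -31.4 kcal/mol in electronic energy between the separate, relaxed molecules of the two sides at ωB97M-V/def2-TZVP//B3LYP-D3(BJ)/def2-SVP in the gas phase. The methoxy alkene carries a reaction energy for the methoxy member of -29.4 kcal/mol in electronic energy between the separate, relaxed molecules of the two sides at ωB97M-V/def2-TZVP//B3LYP-D3(BJ)/def2-SVP in the gas phase. Does the reaction energy go along with the barrier?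

Among the four members, in three of the four pairs that differ in both, the lower barrier in electronic energy above the separated molecules at ωB97M-V/def2-TZVP//B3LYP-D3(BJ)/def2-SVP in the gas phase goes with the higher reaction energy between the separate, relaxed molecules of the two sides, in the other one with the lower; in two further pairs the barrier differs though the reaction energy does not.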